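The groups at the reacting atoms can be read from the drawing of the step, `C/[N:6]=[CH:4]/[CH:5]=[CH:8]\[O:2][C:3](=O)c1cccc([N+](=O)[O-])c1>>C[N:6](/[CH:4]=[CH:5]\[CH:8]=[O:2])[C:3](=O)c1cccc([N+](=O)[O-])c1`. On the left, N6 carries a methyl group and a double bond to C4, as an imine nitrogen, while C3 is the carbonyl carbon of a meta-nitrobenzoyl group bound to O2. The step drawn here, read from left to right, is a 1,5-shift of an acyl group from oxygen to nitrogen.

The reactant is an open chain with the methylated nitrogen at one end and the acyl group at the other. Along this chain, N6 is doubly bonded to C4, C4 is singly bonded to C5, C5 is doubly bonded to C8, and C8 is singly bonded to O2, which is in turn bonded to C3. Three carbon atoms, C4, C5 and C8, thus separate N6 from O2, and each of them bears one hydrogen and no other substituent. O2 is the oxygen of an enol ester: it joins the alkene carbon C8 to the acyl carbon C3. Besides O2, C3 carries its own carbonyl oxygen and the aryl ring. On that ring the nitro group stands meta to the carbon that holds C3. The nitro group is drawn with formal charges on its nitrogen and on one of its oxygens, it appears unchanged on the right, and the molecule as a whole is neutral on both sides.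

In the step, N6-C3 forms and O2-C3 breaks, so C3 exchanges O2 for N6 as a neighbour. The chain is redrawn with this exchange: C4-C5 rises to a double bond, C8-O2 rises to a double bond, N6-C4 drops to a single bond, and C5-C8 drops to a single bond. In the product, N6 bears three carbon substituents, the methyl group, C3 and C4, and is the nitrogen of a tertiary amide whose carbonyl carbon is C3. C4 and C5 now form the alkene, and C8 and O2 form an aldehyde group in which C8 keeps its hydrogen. O2 has C8 as its sole neighbour. No hydrogen moves and no atom enters or leaves, so reactant and product are isomers.

Energies are electronic, at B3LYP-D3(BJ)/def2-SVP in the gas phase, counted from the minimum at the reactant end of the path; how far a bond has come means the share made of its change in Wiberg bond order between the path's two ends. 7.5 kcal/mol up to the saddle point, -5.7 kcal/mol from end to end of the path. The saddle point in numbers: N6-C3 1.84 Å (bond order 0.46) and O2-C3 1.52 Å (bond order 0.72). There the two forming and breaking bonds have come 35% of their way on the mean; in its class, 35 steps computed alike, the median is 37% and eight of ten lie between 31% and 41%: this step lies inside that span. Halved at the median of their reaction energies, -6.4 kcal/mol, these steps show a median of 35% at the saddle points of the more downhill half and of 37% in the other half: in this class the bonds have come less far at the saddle points of the more downhill steps; this step is of the less downhill half. Its class beside two others computed alike, in the order of their median reaction energies; each gives that median and the median of how far the bonds have come at the saddle points: 292 steps of the kind a [4+2] cycloaddition of an alpha-oxoketene with an alkyne to a 4H-pyran-4-one: -58.4 kcal/mol, 24%; 32 steps of the kind a 1,3-dipolar cycloaddition of a nitrone to a thiocarbonyl group: -15.2 kcal/mol, 34%; this step's own class, 35 steps: -6.4 kcal/mol, 37%. In this step's class the bonds have come within 6 points of the class's median in eight of ten or more of the steps: so much to allow for on a next step of the class; less far the more downhill that next step is.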